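A: The forecaster had the two drawn structures, `C[C:2](=O)[NH:1][C:5](N)=[O:8]` and `[H]/N=C(\N)OC(C)=O`, the list of bonds that change, the method and the medium. It had no energy, no geometry and no bond order.

B: What do the structures say by themselves?

A: The acetyl carbon C2 is bonded to N1 on the left. On the right it is bonded to O8, the oxygen of the urea carbonyl group. C2-O8 forms and N1-C2 breaks. N1-C5 rises to a double bond, and C5-O8 drops to a single bond. The reacting atoms N1, C2, O8 and C5 make a ring of four.

B: How did the forecaster get from there to a barrier?

A: The forecaster reasoned that a four-membered cyclic shift would squeeze the angles at C2 and at C5. It reasoned that the partial bonds to C2 should be long and weak. The forecaster judged that a neutral carbonyl oxygen would attack weakly, and that the amide nitrogen would be a reluctant leaving group. It also expected the isourea ester to lie above the acylated urea in energy. From all this the forecaster concluded that the climb should be high.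

B: And the look of the saddle point?

A: The forecaster argued that an energy-consuming step should have a transition state resembling the product. It expected the new bond to oxygen to be fairly short already. It expected the bond to nitrogen to be stretched, and that the two lengths would lie close to each other as the small ring demands.

B: Then the geometry. Where do the two bonds to C2 stand?

A: The calculation starts with N1-C2 measuring 1.40 Å at the reactant end of the path and ends with C2-O8 measuring 1.39 Å at the product end of the path. Between them, at the saddle point, it gives 1.76 Å for C2-O8 and 1.90 Å for N1-C2 at the transition state.

B: How far have the bonds changed there?

A: A convention is needed here: charges are IAO charges and bond orders are Wiberg bond orders in the IAO basis, at B3LYP-D3(BJ)/def2-SVP. By the calculation, C2-O8 stands at 48% of its change in bond order at the transition state, and N1-C2 stands at 62% of its change in bond order. Over both bonds, the two forming and breaking bonds have made 55% of their change in bond order on average. The calculation also finds that the path has a single stage.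

B: And the ring bonds that stay?

A: The calculation gives N1-C5 with a bond order of 1.46 at the transition state and C5-O8 with a bond order of 1.25.

B: Now the energies. How are they counted?

A: Throughout, energies are given in electronic energy at ωB97M-V/def2-TZVP//B3LYP-D3(BJ)/def2-SVP in the gas phase, unless something else is named, and a barrier is counted from the minimum at the reactant end of the path. The calculation gives a barrier of 42.3 kcal/mol in electronic energy above the minimum at the reactant end of the path at ωB97M-V/def2-TZVP//B3LYP-D3(BJ)/def2-SVP in the gas phase. For the step as a whole it gives a reaction energy of 23.4 kcal/mol in electronic energy between the minima at the two ends of the path at ωB97M-V/def2-TZVP//B3LYP-D3(BJ)/def2-SVP in the gas phase.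

B: Then the verdicts, one by one. The barrier?

A: On the height, the blind forecast of 42.0 kcal/mol for the barrier in electronic energy above the minimum at the reactant end of the path at ωB97M-V/def2-TZVP//B3LYP-D3(BJ)/def2-SVP in the gas phase came out 0.3 kcal/mol too low, which counts as a hit.

B: The bond to oxygen?

A: On that length, the blind forecast of 1.85 Å for C2-O8 at the transition state came out 0.09 Å too long, which counts as a hit.

B: The bond to nitrogen?

A: There, the forecast of 1.80 Å for N1-C2 came out 0.10 Å too short, which counts as a hit.

B: And the position of the saddle point?

A: On that point, the blind forecast that the transition state would be late does not hold: the saddle point is central.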